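The forecaster could see the structures and the bonds that change, and it could see no computed number. I start from the same place. Here is the reaction: `COC(=O)[N:6]=[N+:2]=[N-:8].C[C:3](C1OCCO1)=[CH2:9]>>COC(=O)[N:6]1[N:2]=[N:8][C@:3](C)(C2OCCO2)[CH2:9]1`. The step drawn here, read from left to right, is a 1,3-dipolar cycloaddition of an azide to an alkene. Partner A is `COC(=O)[N:6]=[N+:2]=[N-:8]`, which bears N2, N6 and N8, and partner B is `[CH2:9]=[C:3](C)C1OCCO1`, which bears C3 and C9.

I read the labels before anything else. N6 stands at one end of the azide chain and carries the ester group. N2 is the middle atom. N8 is the other end. In partner B, C3 carries the methyl group and the acetal ring. C9 is the methylene end. Two bonds must form: N6-C9 and N8-C3. The product has a ring of five atoms, made of N6, N2, N8, C3 and C9. In that ring, C9-C3 drops to a single bond. N6-N2 drops to a single bond too. I have the connections. Now I retell the forecaster's reasoning.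

The forecaster reasoned that the ester group on N6 would lower the orbitals of the azide. It thought that the methyl and acetal groups on C3 would make the alkene electron-rich. It expected the filled pi orbital of the alkene to meet the empty pi orbital of the azide. It mistakenly pictured the largest coefficient of that empty orbital on N6, though in an azide that orbital is larger on the unsubstituted end, here N8, and from that mistake it concluded that the bond to N6 would lead. It argued that attack at C9 would leave partial positive charge on C3. It expected a markedly asynchronous transition state. N6-C9 should be the shorter of the two forming bonds. N8-C3 should lag because C3 would carry two substituents and the charge from the leading bond.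

The forecaster judged that an azide adding to an unactivated alkene would be sluggish. It reasoned that the acetal group would offer no conjugative help and that the ester would help somewhat. It reasoned that a moderately exothermic reaction with both bonds still long would put the transition state in the middle of the path.

That is the whole forecast. I turn to the energies. The level is ωB97M-V/def2-TZVP//B3LYP-D3(BJ)/def2-SVP in the gas phase, the energies are given in electronic energy and a barrier is counted from the complex of the two partners, unless something else is named. For the climb to the saddle point, the calculation gives a barrier of 26.2 kcal/mol in electronic energy above the complex of the two partners at ωB97M-V/def2-TZVP//B3LYP-D3(BJ)/def2-SVP in the gas phase. The blind forecast of 19.5 kcal/mol for the barrier in electronic energy above the complex of the two partners at ωB97M-V/def2-TZVP//B3LYP-D3(BJ)/def2-SVP in the gas phase lies 6.7 kcal/mol under the calculated value. For the step as a whole, I get a reaction energy that comes to -27.4 kcal/mol in electronic energy between the minima at the two ends of the path at ωB97M-V/def2-TZVP//B3LYP-D3(BJ)/def2-SVP in the gas phase.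

Now the form of the path. The path runs in one stage. The saddle point has a single imaginary frequency of 320i cm-1.

I take the bond to the methylene end. The optimised structure has an N6-C9 distance of 2.17 Å at the transition state. The forecast of 2.15 Å for N6-C9 is 0.02 Å shorter than the calculated value and counts as a hit.

Now the bond to the substituted carbon. The same structure shows an N8-C3 distance of 2.17 Å. The forecast of 2.45 Å for N8-C3 is 0.28 Å longer than the calculated value.

For scale, the path ends with an N6-C9 distance of 1.46 Å at the product end of the path and an N8-C3 distance of 1.49 Å. I go back to the imaginary mode. Of the stretching of the two forming bonds in the imaginary mode, N6-C9 makes up 35%. Of the stretching of the two forming bonds in the imaginary mode, N8-C3 makes up 65%.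

Next I set the frontier orbitals of the two partners side by side. Partner A has the HOMO of partner A at -8.1 eV at B3LYP-D3(BJ)/def2-SVP and the LUMO of partner A at -1.5 eV at B3LYP-D3(BJ)/def2-SVP. Partner B has the HOMO of partner B at -7.0 eV at B3LYP-D3(BJ)/def2-SVP and the LUMO of partner B at 0.2 eV at B3LYP-D3(BJ)/def2-SVP. The gap from the HOMO of partner B to the LUMO of partner A at B3LYP-D3(BJ)/def2-SVP, 5.6 eV, is smaller than the gap from the HOMO of partner A to the LUMO of partner B at B3LYP-D3(BJ)/def2-SVP, 8.3 eV.

I need one definition before I go on. By bond order is meant the Wiberg bond order in the IAO basis, by charge the IAO charge, at B3LYP-D3(BJ)/def2-SVP. How much charge has passed between the partners at the saddle point? Partner A has taken up 0.11 e of charge at the transition state, and partner B has given up 0.11 e of charge at the transition state.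

Bond orders come next. The bond order of N6-C9 at the transition state, 0.30, and that of N8-C3, 0.32, are about the same. The bonds of the two partners show a bond order of 1.36 for N6-N2 at the transition state, a bond order of 1.53 for C9-C3 and a bond order of 2.15 for N2-N8.

My final question is how far the forming bonds have come. N6-C9 has covered 32% of the way to its product bond order, and N8-C3 has covered 34% of the way to its product bond order. On average the two forming bonds stand at 33% of their change in bond order. The blind forecast that the transition state would be central does not hold: the saddle point is early.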